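The bonds that have to be broken in `COC(=O)[C@H]1[C@H](C(F)(F)F)[C@@H:6]2[CH:3]=[CH:1][C@H:2]1[N:7]=[N:8]2>>COC(=O)[C@H]1[C@H](C(F)(F)F)[CH:6]=[CH:3][CH:1]=[CH:2]1.[N:7]#[N:8]` are C2-N7 and N8-C6, and no pair of atoms that stands apart in the reactant becomes bonded. As drawn, from left to right, this step is a retro-Diels-Alder loss of dinitrogen from the bicyclic adduct of an azine and an alkene. The reactant `COC(=O)[C@H]1[C@H](C(F)(F)F)[C@@H:6]2[CH:3]=[CH:1][C@H:2]1[N:7]=[N:8]2` has a bicyclic skeleton with C2 and C6 as its bridgeheads. Three two-atom bridges join them: the carbon pair C1 and C3 with its double bond, the nitrogen pair N7 and N8 with its double bond, and a saturated pair of ring carbons. Each bridgehead carries one hydrogen. C2 is bonded to C1, to N7 and to the saturated carbon that bears the methyl ester group; C6 is bonded to C3, to N8 and to the saturated carbon that bears the trifluoromethyl group. The two substituted carbons are bonded to each other, and with C1, C2, C3 and C6 they make up a six-membered carbocycle. C1 and C3 each bear one hydrogen, N7 and N8 bear none, and the reactant carries no formal charge. Loss of C2-N7 and N8-C6 releases the nitrogen pair as a separate molecule, `[N:7]#[N:8]`, in which N7-N8 rises to a triple bond. In the carbocycle, C2-C1 and C6-C3 each rise to a double bond and C3-C1 drops to a single bond. The new ring compound `COC(=O)[C@@H]1[CH:2]=[CH:1][CH:3]=[CH:6][C@H]1C(F)(F)F` is a cyclohexadiene, and C2 and C6 now bear no nitrogen. Geometries from B3LYP-D3(BJ)/def2-SVP; on them electronic energies in the gas phase, barriers from the reactant at its lowest located minimum. This step's barrier is 6.2 kcal/mol at B3LYP-D3(BJ)/def2-SVP and 9.3 kcal/mol at ωB97M-V/def2-TZVP: it moves by +3.1 kcal/mol. The 376 steps of its class computed alike show +3.3 kcal/mol in the median for that change, eight of ten between +2.8 kcal/mol and +3.8 kcal/mol: this step lies inside that span. For a next step computed alike expect the barrier at ωB97M-V/def2-TZVP within 0.5 kcal/mol of its barrier at B3LYP-D3(BJ)/def2-SVP plus the class's median: the sum lay that near in eight of ten or more of the steps counted. Taken as it is, this step's barrier at B3LYP-D3(BJ)/def2-SVP misses the one at ωB97M-V/def2-TZVP by 3.1 kcal/mol; adding the median gives 9.5 kcal/mol and leaves 0.2 kcal/mol: within the allowance. This step is one of the 376 steps counted.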